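The reactant `O=[S:6]1(=O)[CH2:1][C:5](F)=[CH:4][C@H:2]1c1ccccc1` is a five-membered ring. The sulfur atom S6 carries two oxygens and is bonded to the methylene carbon C1 on one side and to C2 on the other. C2 bears the phenyl ring. C1 is bonded to C5, which bears the fluorine and is doubly bonded to C4, and C4 is bonded to C2. The step as drawn is `O=[S:6]1(=O)[CH2:1][C:5](F)=[CH:4][C@H:2]1c1ccccc1>>O=[S:6]=O.F[C:5](=[CH2:1])/[CH:4]=[CH:2]\c1ccccc1`. The step drawn here, read from left to right, is a cheletropic loss of sulfur dioxide from a 3-sulfolene to a diene. Read from the structures, C1-S6 and C2-S6 break, and S6 leaves with its two oxygens. C1-C5 rises to a double bond, C4-C2 rises to a double bond, and C5-C4 drops to a single bond. The fluorine ends on an inner carbon of the diene, and the phenyl ring on a terminal one.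

How high is the barrier of this step? From which point is it counted, and how far does the number move with the level of theory and with the medium around the molecule? A first number needs a convention: barriers are counted from the reactant at its lowest located minimum; unless something else is named they are given in electronic energy, in the gas phase, at ωB97M-V/def2-TZVP//B3LYP-D3(BJ)/def2-SVP. For the loss of both carbon-sulfur bonds, the calculation finds a barrier of 32.8 kcal/mol in electronic energy above the reactant at its lowest located minimum at ωB97M-V/def2-TZVP//B3LYP-D3(BJ)/def2-SVP in the gas phase. The minimum that the path itself reaches at its reactant end offers a second starting point. Counted from there, the same saddle point carries a barrier of 32.4 kcal/mol in electronic energy above the minimum at the reactant end of the path at ωB97M-V/def2-TZVP//B3LYP-D3(BJ)/def2-SVP in the gas phase.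

The structures can stay as they are while the energy is evaluated anew. Keeping the structures of the saddle point and of the minima on both sides as B3LYP-D3(BJ)/def2-SVP gave them, the barrier in electronic energy above the reactant at its lowest located minimum in the gas phase is 17.7 kcal/mol at B3LYP-D3(BJ)/def2-SVP, 20.5 kcal/mol at B3LYP/6-31G(d), 19.8 kcal/mol at B3LYP-D3(BJ)/6-31G(d), 30.4 kcal/mol at PBE0-D3(BJ)/def2-TZVP and 32.8 kcal/mol at ωB97M-V/def2-TZVP. Each of these entries can also be read against the level that produced the geometry. Set against B3LYP-D3(BJ)/def2-SVP, B3LYP/6-31G(d)//B3LYP-D3(BJ)/def2-SVP raises the barrier, counted from the reactant at its lowest located minimum, by 2.9 kcal/mol, both in electronic energy in the gas phase, and set against B3LYP-D3(BJ)/def2-SVP, B3LYP-D3(BJ)/6-31G(d)//B3LYP-D3(BJ)/def2-SVP raises the barrier, counted from the reactant at its lowest located minimum, by 2.1 kcal/mol, both in electronic energy in the gas phase. The third comparison brings in another functional and another basis set: set against B3LYP-D3(BJ)/def2-SVP, PBE0-D3(BJ)/def2-TZVP//B3LYP-D3(BJ)/def2-SVP raises the barrier, counted from the reactant at its lowest located minimum, by 12.8 kcal/mol, both in electronic energy in the gas phase.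

How far does a surrounding continuum move the barrier? Going from the gas phase to a conductor-like polarizable continuum model of acetonitrile at B3LYP-D3(BJ)/def2-SVP, in electronic energy, moves the barrier, counted from the reactant at its lowest located minimum, by 0.6 kcal/mol, which counts as about the same, and going from the gas phase to the SMD (solvation model based on density) continuum model of acetonitrile at B3LYP-D3(BJ)/def2-SVP, in electronic energy, moves the barrier, counted from the reactant at its lowest located minimum, by 0.7 kcal/mol, which counts as about the same. The second solvent is treated in the same two ways: going from the gas phase to a conductor-like polarizable continuum model of toluene at B3LYP-D3(BJ)/def2-SVP, in electronic energy, moves the barrier, counted from the reactant at its lowest located minimum, by 0.4 kcal/mol, which counts as about the same, and going from the gas phase to the SMD (solvation model based on density) continuum model of toluene at B3LYP-D3(BJ)/def2-SVP, in electronic energy, moves the barrier, counted from the reactant at its lowest located minimum, by 0.2 kcal/mol, which counts as about the same.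

Where does the step lead, with sulfur dioxide and the diene at the end of the path? The path has a reaction energy in electronic energy between the minima at the two ends of the path at B3LYP-D3(BJ)/def2-SVP in the gas phase that comes to 0.4 kcal/mol. The step shows a reaction energy in electronic energy between the minima at the two ends of the path at ωB97M-V/def2-TZVP//B3LYP-D3(BJ)/def2-SVP in the gas phase that comes to 12.2 kcal/mol.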